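Which bonds are made and broken in `C1CC1[N+:3](=[CH2:4])[O-:7].C/[CH:1]=[N:8]/C>>C[C@H:1]1[CH2:4][N:3](C2CC2)[O:7][N:8]1C`, and where does this step stand within its class? The step drawn here, read from left to right, is a 1,3-dipolar cycloaddition of a nitrone to an imine. This way round is one of two ways in which these two partners could add; calculation alone does not settle which way such partners take in an experiment.

C4-C1 and O7-N8 are the two new bonds on the product side. C4-N3 drops to a single bond, C1-N8 drops to a single bond, and no pair of bonded atoms comes apart. The left-hand molecule, `[CH2:4]=[N+:3]([O-:7])C1CC1`, is the nitrone: N3 bears a formal positive charge and carries a cyclopropyl group, C4 is a methylene end doubly bonded to N3, and O7 bears a formal negative charge on its single bond to N3. The other molecule, `C/[CH:1]=[N:8]/C`, is the imine: C1 carries a methyl group and one hydrogen, and N8 carries a methyl group. The product, `C[C@H:1]1[CH2:4][N:3](C2CC2)[O:7][N:8]1C`, is a neutral molecule with no formal charges, built on a saturated five-membered ring that reads C1, C4, N3, O7, N8 in order, with the oxygen between two nitrogens. C4 is a ring methylene in the product, and C1 is a stereocentre drawn with one configuration.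

Electronic energies in the gas phase are used throughout; both levels are run on one set of geometries, from B3LYP-D3(BJ)/def2-SVP; by reaction energy is meant the difference between the separate, relaxed molecules of the two sides. This step's reaction energy reads 9.3 kcal/mol at B3LYP/def2-SVP and 3.3 kcal/mol at B3LYP-D3(BJ)/def2-SVP; the shift is -6.0 kcal/mol. Within the class, over 73 counted steps, the shift has a median of -7.5 kcal/mol, eight of ten from -8.5 kcal/mol to -6.2 kcal/mol; this step is not among those counted; it lies over that span. Given a further step of the class, its reaction energy at B3LYP/def2-SVP less 7.5 kcal/mol stands for the one at B3LYP-D3(BJ)/def2-SVP, with a margin of 1.3 kcal/mol, that span's farthest reach from its median; that margin is on the change of level alone. This step by the rule: 9.3 kcal/mol less 7.5 kcal/mol comes to 1.8 kcal/mol; at B3LYP-D3(BJ)/def2-SVP the calculation gives 3.3 kcal/mol, a gap of 1.5 kcal/mol, outside the margin.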